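For the step `C#[C:8][C@@:1](C)(O)[C:4](C)(C)[OH:5]>>C#[C:8][C:4](C)(C)[C:1](C)(O)[OH:5]`, in what sequence do the bonds change, where does the transition state lie and how high is the barrier?

In the reactant, C1 carries a methyl group, a hydroxyl group and the alkynyl group, which is joined through C8. Its neighbour C4 carries two methyl groups and the hydroxyl oxygen O5. In the product, C1 carries the methyl group and two hydroxyl groups, one of them O5, and C4 carries the two methyl groups and the alkynyl group through C8. Four bonds are involved: C4-C8 forms, C1-O5 forms, C1-C8 breaks and C4-O5 breaks. The alkynyl group and O5 thus trade places between C1 and C4, and the reacting atoms form a ring of four atoms at the transition state.

From these structures one would expect a single neutral transition state with both groups bridging between C1 and C4. The forecaster reasoned that two strong bonds would be partly broken at once. It argued that nothing charged would be there to lower the cost, and it expected a very costly step. The forecaster argued that O5 could use its lone pairs to reach toward C1 while still bound to C4. It expected C1-O5 to change before C4-O5, with the carbon-carbon exchange lagging. That lag should give the path two stages, oxygen bridging and then alkynyl transfer. The forecaster judged the product roughly as stable as the reactant, so the transition state should sit near the middle of the path.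

Turning to the calculation, the level is B3LYP-D3(BJ)/def2-SVP in the gas phase and the energies are given in electronic energy, unless something else is named; a barrier is counted from the minimum at the reactant end of the path. The bond orders are of Wiberg's kind, in the IAO basis and the charges are IAO charges.

Where does the transition state lie? The transition state comes at 51% of the stretch of the path in which the bonds change. For the ring of C1, C4, C8 and O5, 51% into the stretch of the path in which the bonds change, the electronic energy at B3LYP-D3(BJ)/def2-SVP in the gas phase stands at 95.5 kcal/mol above the minimum at the reactant end of the path; C4-C8 is 2.27 Å long (bond order 0.25), C1-O5 is 1.96 Å long (0.32), C1-C8 is 2.32 Å long (0.19), C4-O5 is 1.91 Å long (0.40). On the balance of the four bonds, the blind forecast that the transition state would be central holds: the four forming and breaking bonds have made 50% of their change in bond order at the transition state, on average: by that measure (under 40% early, over 60% late) it is central; where it lies on the way, in per cent of the stretch, is another measure.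

Do the bonds change together or one after the other? Along the path C4-C8 lags behind C1-C8, and along the path C1-C8 changes before C1-O5. For the two carbon-carbon bonds, C1-C8 reaches half of its change at 32% of the stretch of the path in which the bonds change, and C4-C8 reaches half of its change at 64% of that stretch. The guess that the carbon-carbon exchange would lag does not hold for C1-C8, which changes before C1-O5. The blind forecast that C1-O5 would change before C4-O5 along the path is one that the numbers lean against: the bond orders at the transition state put C4-O5 ahead, though not by enough on every measure for a firm call. As for the shape of the path, the forecast that the path would run in two stages does not hold: along the path the bonds change in one stage.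

With C4-C8 and C1-O5 in view, 100% into the stretch of the path in which the bonds change, the electronic energy at B3LYP-D3(BJ)/def2-SVP in the gas phase stands at 26.4 kcal/mol above the minimum at the reactant end of the path; C4-C8 is 1.74 Å long (bond order 0.93), C1-O5 is 1.55 Å long (0.86), C1-C8 is 2.54 Å long (0.01), C4-O5 is 2.29 Å long (0.02). The point at 100% of that stretch is not the path's end: its energy stands 31.2 kcal/mol above the minimum at the product end of the path. The calculation gives a reaction energy of -4.8 kcal/mol in electronic energy between the minima at the two ends of the path at B3LYP-D3(BJ)/def2-SVP in the gas phase. At this level the product is more stable, relative to the reactant, than the forecaster judged.

How high is the barrier? The step costs a barrier of 97.2 kcal/mol in electronic energy above the minimum at the reactant end of the path at ωB97M-V/def2-TZVP//B3LYP-D3(BJ)/def2-SVP in the gas phase. The path itself shows a barrier of 95.5 kcal/mol in electronic energy above the minimum at the reactant end of the path at B3LYP-D3(BJ)/def2-SVP in the gas phase. The blind forecast of 60.0 kcal/mol for the barrier in electronic energy above the minimum at the reactant end of the path at B3LYP-D3(BJ)/def2-SVP in the gas phase was 35.5 kcal/mol too low.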